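`[Au+:5]<-1(<-[C:3](C)#[C:1]1c1c([NH2:4])cc(c(O)c1)-c1nc(no1)-c1ccc(-c2ccsc2)cc1)<-[C:2]1N(C=CN1c1c(cccc1C)C)c1c(cccc1C)C`

Start with what sits next to the metal: Au5 holds C2, a ring carbon between nitrogens, and, side-on, the alkyne carbons C1 and C3, as the step shows: `[Au+:5]<-1(<-[C:3](C)#[C:1]1c1c([NH2:4])cc(c(O)c1)-c1nc(no1)-c1ccc(-c2ccsc2)cc1)<-[C:2]1N(C=CN1c1c(cccc1C)C)c1c(cccc1C)C>>[Au:5]([C:1]1=[C:3]([NH2+:4]c2cc(c(cc12)O)-c1nc(-c2ccc(-c3ccsc3)cc2)no1)C)<-[C:2]1N(C=CN1c1c(cccc1C)C)c1c(C)cccc1C`. In the starting complex Au5 holds a dixylyl imidazolylidene carbene. You will follow the step through this source. A neural network potential named OrbMol v2 gave both geometries and energies. The alkyne carries a methyl group on C3 and an aryl ring on C1, and that ring bears the amino nitrogen N4 on the carbon next to the one holding C1, along with a hydroxyl group and an oxadiazole ring that leads on to a phenyl ring and a thiophene ring. What kind of step is this? The step is the attack of an ortho heteroatom on an aryl alkyne bound to gold. Which atoms change partners? In the drawing C3-N4 forms, and Au5-C3 breaks. At the end, C1, C3, N4 and the aryl carbons between them make a new ring of five atoms, and Au5 sits on C1. What does the drawing leave open? It gives you no distances and no energies. How far apart are N4 and C3 along the way? C3-N4 is 2.31 Å at the transition state and 1.52 Å in the product form. And how does the metal part from C3? Au5-C3 passes from 2.24 Å in the reactant form to 2.71 Å at the saddle and to 3.07 Å in the product form. The angle Au5-C1-C3 passes from 75° in the reactant form to 106° at the saddle point and to 130° in the product form. Au5-C1 runs from 2.22 Å through 2.08 Å in the transition state to 2.04 Å. What happens inside the alkyne? C1-C3 measures 1.26 Å in the transition structure, against 1.23 Å in the reactant form and 1.33 Å in the product form. What about the carbene? In the reactant form Au5-C2 is 2.03 Å, at the transition state 2.03 Å, in the product form 2.04 Å. At the transition state the angle C2-Au5-C1 is 173°, in the product form 175°. What is the charge of the system? The whole holds one positive charge overall, and the counterion was left out. OrbMol v2 was fitted to ωB97M-V/def2-TZVPD; a small network taught at that level on like steps corrected the electronic energies. Now turn to the energies. The measure is gas-phase electronic energy, from the starting minimum. Here you face a climb of 10.8 kcal/mol to the saddle point. One starting conformer stands behind the barrier. The second minimum sits 9.9 kcal/mol below the first. The electronic energies hold no zero-point energy. This is a single step of the cycle, from a complex treated as formed.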